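`[H]/N=C\[C:2](=[O:9])[CH:1](C)[CH:7]=O`

A: Here is the reactant, `[H]/N=[CH:8]\[C:2](=O)[CH:1](C)[CH:7]=O`. C1 bears a methyl group and the formyl carbon C7. Next to C1 sits the ketone carbon C2, which carries the oxygen O9 and the imine carbon C8.

B: Two carbonyl groups flank C1, and an imine hangs on C2. What are the two options?

A: Both break C1-C7. In channel 2, drawn as `[H]/N=[CH:8]\[C:2](=O)[CH:1](C)[CH:7]=O>>C[CH:1]=[C:2]=O.[H]/N=[CH:8]\[CH:7]=O`, C7-C8 forms and C2-C8 breaks, and two molecules result, `CC=C=O` and `[H]/N=C\C=O`. In channel 1, drawn as `[H]/N=C\[C:2](=[O:9])[CH:1](C)[CH:7]=O>>[H]/N=C\[C:2]([O:9][CH:7]=O)=[CH:1]\C`, C7-O9 forms and C2-O9 drops to a single bond, while C1-C2 rises to a double bond. That gives one molecule, `[H]/N=C\C(=C\C)OC=O`.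

B: In each channel the reacting atoms form a ring of four atoms at the transition state. What would one say from the drawings alone?

A: A forecaster who saw only the structures reasoned that oxygen should be the natural acceptor for an acyl group. It thought that the lone pair of the ketone oxygen would reach for the formyl carbon. It expected the new double bond to gain from conjugation with the imine. For the other channel the forecaster argued that two carbon-carbon bonds would have to break, and that the new bond would join two carbons of which neither should act as a nucleophile. It also expected the fragmentation to cost energy that the transition state would inherit. The forecaster expected that channel 1 would have the clearly lower barrier.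

B: Geometry at the saddle points, then. Channel 2 to begin with.

A: The calculation gives C7-C8 at 1.82 Å and C1-C7 at 1.65 Å and C2-C8 at 2.21 Å at the transition state of channel 2. A word on method: the charges are IAO charges and the bond orders are of Wiberg's kind, in the IAO basis, at B3LYP-D3(BJ)/def2-SVP on the data set's geometries. On how the bonds compare there: at the transition state of channel 2, C1-C7 is less advanced than C7-C8, and at the transition state of channel 2, C1-C7 is less advanced than C2-C8.

B: And channel 1?

A: There the calculation gives C7-O9 at 1.81 Å and C1-C7 at 2.08 Å at the transition state of channel 1. For the bond common to both channels, C1-C7 at the transition state of channel 2, 1.65 Å, is shorter than that bond at the transition state of channel 1, 2.08 Å. As for position, the transition state is central in both channels.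

B: Now the energies. State the convention.

A: For all that comes next, the level is B3LYP-D3/TZVP in the gas phase and the energies are given in electronic energy, unless something else is named; a barrier is counted from the reactant as the data set optimised it on its own. The energies are the RGD1 data set's own, at B3LYP-D3/TZVP; the set assigned each saddle point to its reaction with a trained classifier and reports no path followed from any of them at a DFT level; bond orders and charges are ours, at B3LYP-D3(BJ)/def2-SVP on the data set's geometries.

B: Which barrier comes out where?

A: On the ranking: the blind forecast that channel 1 would have the lower barrier holds: the barrier in electronic energy at B3LYP-D3/TZVP in the gas phase (above the reactant as the data set optimised it on its own) on channel 1, 47.9 kcal/mol, is lower than that on channel 2, 75.0 kcal/mol. By the calculation, the barrier in electronic energy at B3LYP-D3/TZVP in the gas phase (above the reactant as the data set optimised it on its own) of channel 2 lies 27.1 kcal/mol above that of channel 1. Among the options, channel 1 is favoured over channel 2, of the channels that the data set holds from this reactant.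

B: And the size of the gap?

A: On that number: the blind forecast of 15.0 kcal/mol for the gap by which channel 1 would lie below the other, both barriers taken in electronic energy at B3LYP-D3/TZVP in the gas phase (above the reactant as the data set optimised it on its own), came out 12.1 kcal/mol too small.

B: What about the two product sides?

A: The calculation finds that the reaction energy in electronic energy at B3LYP-D3/TZVP in the gas phase (between the molecules of the two sides, each as the data set optimised it on its own) on channel 1, -1.4 kcal/mol, is lower than that on channel 2, 26.0 kcal/mol.

B: The formyl carbon is the atom that both channels hand over. What charge does it carry at each saddle point?

A: The calculation finds that the charge on C7 at the transition state of channel 1, 0.32 e, is more positive than that at the transition state of channel 2, 0.18 e. Its former neighbour differs too: the charge on C1 at the transition state of channel 2, -0.20 e, is more positive than that at the transition state of channel 1, -0.25 e.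

B: Does the charge on C7 go along with the barrier here?

A: In this pair the lower barrier in electronic energy at B3LYP-D3/TZVP in the gas phase goes with the more positive charge on C7 at the transition state.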